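A: Start from the drawing, `C[C:6]1=[N:2]N[C:9](=O)[NH:7]C1`. It is a six-membered ring. C6 carries a methyl group, is double-bonded to N2 and is joined to the ring methylene. N2 is bonded to a second nitrogen that bears a hydrogen, and that nitrogen sits on the carbonyl carbon C9. N7, also bearing a hydrogen, links C9 to the methylene.

B: And the product, `C[C:6]1([N:2]2N[C:9]2=O)C[NH:7]1`?

A: It holds two three-membered rings, both attached at C6. N7-C6 forms, which makes one small ring from C6, the methylene and N7. C9-N2 forms, which makes the other from N2, its nitrogen neighbour and C9. N7-C9 breaks. C6-N2 drops to a single bond. The four reacting atoms make a ring of four at the transition state.

B: What would one expect from the structures alone?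

A: The forecaster thought the lone pair on N2 reaching the carbonyl carbon should be the easiest motion, so that contact should already be short. Cleaving the amide link at N7 was thought to be the costly part, so that bond should be stretched yet still substantially intact. The new bond at C9 was therefore expected to be the further along of the two. Both small rings and the lost delocalisation of the urea-like unit and the imine led the forecaster to expect a very high barrier.

B: Then the geometry at the saddle point?

A: This level gives lengths of 1.52 Å for N7-C6 and 1.75 Å for C9-N2 and 1.71 Å for N7-C9 at the transition state. On the new contact at C9, the forecast of 1.75 Å for C9-N2 came out exactly right, which counts as a hit. On the amide link, the forecast of 1.95 Å for N7-C9 came out 0.24 Å too long.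

B: Distances are one thing; how far has each bond changed?

A: A convention is needed here: by bond order is meant the Wiberg bond order in the IAO basis, by charge the IAO charge. At C9, C9-N2 has covered 46% of the way to its product bond order at the transition state, and N7-C9 has covered 49% of the way to its product bond order. On which of the two has gone further, the blind forecast that C9-N2 would be further along than N7-C9 at the transition state does not hold: N7-C9 and C9-N2 are about equally far along at the transition state. Along the path N7-C9 and C9-N2 change together.

B: And the aziridine closure?

A: N7-C6 has covered 81% of the way to its product bond order at the transition state.

B: Which atoms move in the imaginary mode?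

A: The mode has a single imaginary frequency of 480i cm-1, and of the stretching of the three forming and breaking bonds in the imaginary mode, C9-N2 makes up 60%.

B: Now the cost.

A: The convention for energies: barriers are counted from the minimum at the reactant end of the path; unless something else is named they are given in electronic energy, in the gas phase, at B3LYP-D3(BJ)/def2-SVP. The model gives a barrier of 107.8 kcal/mol, and the step ends with a reaction energy of 76.7 kcal/mol between the minima at the two ends of the path at B3LYP-D3(BJ)/def2-SVP.

B: And the forecast for the climb?

A: On that count, the blind forecast of 72.0 kcal/mol for the barrier at B3LYP-D3(BJ)/def2-SVP came out 35.8 kcal/mol too low. With the geometries unchanged, a better level, ωB97M-V/def2-TZVP, gives this step a barrier of 99.8 kcal/mol and a reaction energy of +69.4 kcal/mol.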